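`[N-:8]=[N+:1]=[O:3].CC(=O)O[C:5]1=[CH:9]CCCC1>>CC(=O)O[C@:5]12CCCC[C@H:9]1[N:8]=[N:1][O:3]2`

`[N-:8]=[N+:1]=[O:3].CO[C:5]1=[CH:9]CCCC1>>CO[C@:5]12CCCC[C@H:9]1[N:8]=[N:1][O:3]2`

Read from left to right, both reactions drawn here are of one class: each is a 1,3-dipolar cycloaddition of nitrous oxide to an alkene.

The acetoxy member carries an acetoxy group on C5 where the methoxy member carries a methoxy group, and that is the only change between the two drawings. In each member the alkene is a cyclohexene: a ring of six carbons whose one double bond is C5-C9, with a single hydrogen on C9. The partner in both reactions is nitrous oxide, a chain of three atoms in which N1 stands in the middle, joined to N8 at one end and O3 at the other; the drawing puts a negative charge on N8 and a positive charge on N1. The two ends of that chain bond to the two alkene carbons: O3-C5 forms and N8-C9 forms. No bond breaks as drawn, but C5-C9 drops to a single bond and O3-N1 drops to a single bond. The changed group is bonded through its own oxygen to C5, one of the two carbons that takes a new bond. Each product has a five-membered ring of C5, C9, N8, N1 and O3, fused to the six-membered carbon ring along C5-C9, with a double bond between N8 and N1. In each product C5 carries two oxygens, O3 and the oxygen of the changed group.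

The kind of energy and the medium stay the same throughout: electronic energy, in the gas phase; for either member a barrier is the height above the separated molecules; the geometries come from B3LYP-D3(BJ)/def2-SVP for both levels; gaps of 1.0 kcal/mol or less are left uncalled.

The acetoxy member comes to a barrier of 31.2 kcal/mol at B3LYP/def2-SVP, the methoxy member to one of 29.1 kcal/mol: the methoxy member has the lower one, by 2.1 kcal/mol.

At B3LYP-D3(BJ)/def2-SVP the barrier is 24.7 kcal/mol for the acetoxy member and 22.9 kcal/mol for the methoxy member; the gap is 1.8 kcal/mol, and the lower barrier is the methoxy member's.

With the change of level the acetoxy member's barrier moves by -6.5 kcal/mol and the methoxy member's by -6.2 kcal/mol; with its sign, as the methoxy member's barrier less the acetoxy member's, the gap reads -2.1 kcal/mol and then -1.8 kcal/mol: a move of 0.3 kcal/mol.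

Over 107 counted pairs, made of 124 reactions of this class, the median size of a barrier's move is 5.6 kcal/mol, that of a gap's move 0.3 kcal/mol; 0.8 kcal/mol or less holds for eight of ten gaps; counted over the 55 pairs whose gap is called at B3LYP/def2-SVP: the same order at B3LYP-D3(BJ)/def2-SVP in 50, the other order in none, too close to call in 5; this pair is among those counted.

Turning to a further pair of the class, the gap at B3LYP/def2-SVP stands for the gap at B3LYP-D3(BJ)/def2-SVP, give or take 0.8 kcal/mol in eight cases of ten; a single barrier is another matter: its median move, 5.6 kcal/mol, is at least twice the gap's, 0.3 kcal/mol; what is counted is how the change of level carries through a pair, not the error of either level.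

Here the gap moves by 0.3 kcal/mol and so lies within the 0.8 kcal/mol that eight of ten keep; the methoxy member has the lower barrier at B3LYP/def2-SVP and at B3LYP-D3(BJ)/def2-SVP alike: the order holds.

How often such an estimate holds was counted on some computed cases of the class; for further cases it may hold less often.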